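`CC[C:4](CC)=[N+:8](C)[BH3-:9]>>CC[CH:4](CC)[N:8](C)[BH2:9]`

`C[N+:8]([BH3-:9])=[C:4](C1OCCO1)C1OCCO1>>C[N:8]([BH2:9])[CH:4](C1OCCO1)C1OCCO1`

Read from left to right, both reactions drawn here are of one class: each is a hydride shift from boron to carbon in the Lewis adduct of a borane and an imine.

One swap separates the two structures: the two ethyl groups on C4 in the ethyl member are two 1,3-dioxolan-2-yl groups in the 1,3-dioxolan-2-yl member. Each of those groups is a five-membered ring with two oxygens, bonded to C4 through the ring carbon that stands between the oxygens. Every other atom in the drawings is shared by the two members.

Each reactant is a neutral molecule with two formal charges. N8 is positive, carries a methyl group, and is double bonded to C4 and single bonded to B9. B9 is negative and carries three hydrogens, one of them H9.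

The bond changes are the same in both members: H9-C4 forms and B9-H9 breaks. C4-N8 drops to a single bond. The changed group therefore sits directly on a reacting atom, the carbon where the new bond forms.

In each product, C4 has four neighbours: the former H9, N8 and its two unchanged groups. N8 has three single bonds, to C4, B9 and the methyl carbon. B9 keeps two hydrogens, and neither N8 nor B9 has a formal charge as drawn.

At 1.0 kcal/mol or less a gap counts as too close to call; both kinds of energy rest on the geometries computed at B3LYP-D3(BJ)/def2-SVP, and the harmonic frequencies are computed there too; both members' barriers are counted from the reactant at its lowest located minimum; the level B3LYP-D3(BJ)/def2-SVP and the gas phase apply to every barrier here; the free energies are for 298.15 K, each molecule taken as an ideal gas at 1 atm.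

In electronic energy the barrier is 27.7 kcal/mol for the ethyl member and 24.9 kcal/mol for the 1,3-dioxolan-2-yl member: the 1,3-dioxolan-2-yl member has the lower barrier, by 2.8 kcal/mol.

The ethyl member comes to a barrier of 27.4 kcal/mol in free energy, the 1,3-dioxolan-2-yl member to one of 24.2 kcal/mol; the gap is 3.2 kcal/mol, and the lower barrier is the 1,3-dioxolan-2-yl member's.

The ethyl member's barrier moves by -0.3 kcal/mol from electronic energy to free energy, the 1,3-dioxolan-2-yl member's by -0.7 kcal/mol; the gap, the 1,3-dioxolan-2-yl member's barrier less the ethyl member's, goes from -2.8 kcal/mol to -3.2 kcal/mol: a move of 0.4 kcal/mol.

Across 130 counted pairs of 95 reactions in this class, barriers move by 0.8 kcal/mol in the median, gaps by 0.6 kcal/mol, each taken without its sign; in eight of ten pairs the gap moves by 1.3 kcal/mol at most; where the gap is called in electronic energy, in 83 pairs, the order holds in free energy in 74, turns in none and is too close to call in 9; this pair is one of those counted.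

As for a further pair of this class, the gap in free energy is usually found within 1.3 kcal/mol of the gap in electronic energy; a barrier by itself moves by 0.8 kcal/mol in the median, more than a gap (0.6 kcal/mol) but less than twice as far; none of these numbers says how accurate the harmonic treatment is.

This pair's gap moves by 0.4 kcal/mol, within the allowance of 1.3 kcal/mol; the order of the two holds, with the 1,3-dioxolan-2-yl member the lower in electronic energy as in free energy.

How often such an estimate holds was counted on some computed cases of the class; for further cases it may hold less often.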